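I have this step in front of me, `Clc1cccc([CH2:4][C:8][Cl:9])c1>>Clc1cccc(/[CH:4]=[CH:8]\[Cl:9])c1`: what has to change between its two sides, and what can I read from the drawing alone?

H4-C8 has to form and H4-C4 has to break. As drawn, from left to right, this step is a 1,2-shift of hydrogen in a singlet carbene. Take the left side first. That molecule is a carbene, and C8 is its carbene centre: the drawing gives this carbon two bonds and no hydrogen, and one of those two bonds goes to the chlorine Cl9. Its neighbour C4 is a methylene carbon, holding H4 and a second hydrogen, and C4 is also the carbon that bears the benzene ring. That ring carries a further chlorine at the meta position, counted from the side chain. Now the right side. That molecule is an alkene built from the same atoms as the carbene. C4-C8 rises to a double bond. C8 now carries the former H4 beside Cl9, and C4 carries one hydrogen beside the ring. Across the new double bond, Cl9 and the ring are drawn cis to each other. Neither side has a formal charge, and each side is a single molecule.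

Geometries, harmonic frequencies and energies are all computed at B3LYP-D3(BJ)/def2-SVP in the gas phase; the class is one in which one molecule becomes another; each reaction energy is the difference between the reactant and the product, each at its lowest located minimum: what the product side has, less what the reactant side has; each species counts as an ideal gas at 1 atm, 298.15 K. This step's reaction energy is -64.3 kcal/mol in electronic energy and -61.5 kcal/mol in free energy: a correction of +2.8 kcal/mol. +1.1 kcal/mol is the entropy term by itself: with the count of molecules unchanged, translation carries over and rotation nearly so; zero-point energy and thermal enthalpy make up the other +1.7 kcal/mol of the correction. Across all classes, over 14,077 computed steps in which one molecule becomes another (none larger than 26 non-hydrogen atoms), the corrections have their median at 0.0 kcal/mol; -1.7 kcal/mol to +2.8 kcal/mol holds four in five; without a class to go by, the estimate is the electronic reaction energy itself, give or take 2.8 kcal/mol. In this class by itself 117 steps are counted: a median correction of +1.7 kcal/mol, with four in five from +0.3 kcal/mol to +2.8 kcal/mol; this step's own correction lies at the upper end of that range. The class's rule gives a further step's reaction energy in free energy as its electronic reaction energy plus 1.7 kcal/mol, give or take 1.4 kcal/mol (how far that range reaches from its median); what the margin covers is the correction's spread, not the error of a reaction energy. Here the rule by the count of molecules leaves -64.3 kcal/mol as it stands, and the calculation gives -61.5 kcal/mol: a gap of 2.8 kcal/mol, inside that rule's margin of 2.8 kcal/mol. With the class's median instead, -64.3 kcal/mol plus 1.7 kcal/mol makes -62.6 kcal/mol, 1.1 kcal/mol away from the computed -61.5 kcal/mol, inside the class's margin of 1.4 kcal/mol; on this step the class's rule is the closer of the two.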